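What happens to this ketone with a silicon group on the carbon next to its carbonyl, and how far does its barrier depend on the kind of calculation?

Begin with the drawing, and look at which groups sit on the reacting atoms: `Cc1cccc([C:5](=[O:3])[CH2:2][SiH:8](C)C)c1>>Cc1cccc([C:5]([O:3][SiH:8](C)C)=[CH2:2])c1`.

As drawn, from left to right, this step is a 1,3-shift of a silyl group from carbon to oxygen.

Let us go through the left side atom by atom. C5 is the carbonyl carbon. It has a double bond to O3, a single bond to C2, and a single bond to a benzene ring. That ring carries a methyl group in the meta position, with one ring carbon between the two substituted ring positions. C2 is a methylene carbon, with two hydrogens, and its other two bonds go to C5 and to Si8. Si8 bears two methyl groups and one hydrogen besides C2. O3 is bonded to C5 alone. The four reacting atoms form an open chain, O3, C5, C2 and Si8 in that order, and the two ends of this chain, O3 and Si8, share no bond on the left.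

Now for the changes, taking the silicon atom to start with. The Si8-C2 bond breaks, and a new Si8-O3 bond forms. The C2-C5 bond, single on the left, rises to a double bond, and the C5-O3 bond drops to a single bond.

On the right, then, the new features are a terminal carbon-carbon double bond and an oxygen-silicon bond. C2 now bears only its two hydrogens and C5, C5 bears O3 and the ring, and O3 links C5 to Si8. The ring, its methyl group and the substituents on silicon are the same on both sides as drawn.

Both barriers are electronic energies in the gas phase, counted from the reactant at its lowest located minimum, on geometries from B3LYP-D3(BJ)/def2-SVP.

This step's barrier reads 31.4 kcal/mol at B3LYP/def2-SVP and 32.1 kcal/mol at B3LYP-D3(BJ)/def2-SVP, a move by +0.7 kcal/mol.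

In its class, 118 steps computed alike, the same change comes to +1.0 kcal/mol in the median and to between -0.1 kcal/mol and +1.7 kcal/mol in eight of ten: this step lies inside that span.

The barrier at B3LYP/def2-SVP with the class's median added came within 1.1 kcal/mol of the barrier at B3LYP-D3(BJ)/def2-SVP in eight of ten or more of these steps: allow for as much on a next step of the class.

For this step the sum is 32.4 kcal/mol and the barrier at B3LYP-D3(BJ)/def2-SVP 32.1 kcal/mol: 0.3 kcal/mol apart, within the allowance; without the median added the miss is 0.7 kcal/mol; this step is itself among the 118 steps counted.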